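`C/[N:8]=[N+:4](\C)[N-:6]C(=O)C(F)(F)F.CC(C)[C:3]#[CH:5]>>CC(C)[C:3]1=[CH:5][N:6](C(=O)C(F)(F)F)[N:4](C)[N:8]1C`

`C/[N:8]=[N+:4](\C)[N-:6]C(=O)C(F)(F)F.COC[C:3]#[CH:5]>>COC[C:3]1=[CH:5][N:6](C(=O)C(F)(F)F)[N:4](C)[N:8]1C`

As drawn, from left to right, either reaction is a 1,3-dipolar cycloaddition of an azimine to an alkyne.

One swap separates the isopropyl member from the methoxymethyl member: the group on C3 of the alkyne. In the isopropyl member, C3 carries an isopropyl group, attached through its central carbon. In the methoxymethyl member, C3 carries a methoxymethyl group, attached through its methylene carbon, with an oxygen on that carbon and a methyl on the oxygen. Everything else is shared. The azimine is the same molecule in both: a chain of three nitrogens, N8, N4 and N6. N8 carries a methyl and is double-bonded to N4. N4 carries a methyl and the formal positive charge. N6 carries the formal negative charge and a trifluoroacetyl group. Each alkyne is terminal: C3 is triple-bonded to C5, and C5 carries a hydrogen. For both members, two bonds form, N8-C3 and N6-C5, and no bond breaks as drawn. N8-N4 drops to a single bond, and C3-C5 drops to a double bond. The swapped group sits directly on C3, an atom of the new bond N8-C3. Each product is a neutral five-membered ring of three nitrogens and two carbons. Going round it: C3, C5, N6, N4, N8, and back to C3. Each nitrogen keeps its substituent, and C5 keeps its hydrogen.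

Either member's barrier starts from the separated molecules; the geometries come from the gas phase for both media; which barrier is the lower is said only for gaps over 1.0 kcal/mol; every barrier below is an electronic energy at B3LYP-D3(BJ)/def2-SVP.

In the gas phase, the isopropyl member has a barrier of 5.8 kcal/mol and the methoxymethyl member one of 4.3 kcal/mol; the methoxymethyl member's is the lower by 1.5 kcal/mol.

In a conductor-like polarizable continuum model of acetonitrile the barrier is 11.0 kcal/mol for the isopropyl member and 10.9 kcal/mol for the methoxymethyl member; at 0.1 kcal/mol apart the two are too close to call.

The barriers move by +5.2 kcal/mol for the isopropyl member and by +6.6 kcal/mol for the methoxymethyl member between the gas phase and the conductor-like model of acetonitrile; the gap between the two, counted as the methoxymethyl member's barrier less the isopropyl member's, changes from -1.5 kcal/mol to -0.1 kcal/mol, by 1.4 kcal/mol.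

For the 354 pairs counted in this class, which 297 reactions make up, 3.7 kcal/mol is the median size of a barrier's move and 1.1 kcal/mol that of a gap's; eight of ten gaps move by 2.1 kcal/mol or less; of the 213 pairs whose gap is called in the gas phase, the order in the conductor-like model of acetonitrile is the same in 173, the reverse in 2 and too close to call in 38; this pair is one of those counted.

Should a further pair of this class come up, the gap in the conductor-like model of acetonitrile is estimated as the gap in the gas phase, plus or minus 2.1 kcal/mol in eight cases of ten; against a gap's 1.1 kcal/mol, a barrier's own median move is 3.7 kcal/mol: twice as much or more; the 2.1 kcal/mol comes from the spread of the gaps' moves and says nothing of the error of the continuum model.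

Here the gap moves by 1.4 kcal/mol, which is within the allowance of 2.1 kcal/mol; the methoxymethyl member has the lower barrier in the gas phase; in the conductor-like model of acetonitrile the two are too close to call.

How often such an estimate holds was counted on some computed cases of the class; for further cases it may hold less often.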